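`c1ccc([C@:6]23[CH:8]=[CH:7][C@H:2]([CH:1]=[CH:4]2)[CH2:3][CH2:10]3)nc1`

What does this step do to its bonds, and how does it stand among the steps of its class? A pyridine ring sits on C6, joined through its ring carbon next to the nitrogen, and C2 carries one hydrogen. C6 and C2 are the bridgeheads of a bicyclic frame, and three bridges join them: C8-C7, C1-C4 and the two methylene carbons C3-C10. The reaction as drawn is `c1ccc([C@:6]23[CH:8]=[CH:7][C@H:2]([CH:1]=[CH:4]2)[CH2:3][CH2:10]3)nc1>>c1ccc(-[c:6]2[cH:8][cH:7][cH:2][cH:1][cH:4]2)nc1.[CH2:3]=[CH2:10]`. The step drawn here, read from left to right, is a retro-Diels-Alder loss of an alkene from a bicyclooctadiene to an arene. The left side holds one molecule, the bridged bicycle with its pyridine ring. The right side holds two: phenylpyridine, whose benzene ring is built from C6, C8, C7, C2, C1 and C4, and ethene, made up of C3 and C10. C6-C10 breaks and C2-C3 breaks, and these two bonds tie the methylene bridge to the bridgeheads. C3-C10, a single bond in the reactant, rises to a double bond. C6-C8, C6-C4, C7-C2 and C2-C1, single bonds on the left, gain double-bond character. C8-C7 and C1-C4, the double bonds of the reactant, are bonds of the benzene ring on the right. The comparison is of electronic energies in the gas phase; reaction energies are differences between the separate, relaxed molecules of the two sides; the geometries come from B3LYP-D3(BJ)/def2-SVP and stay the same at both levels. From M06-2X/def2-TZVP to ωB97M-V/def2-TZVP this step's reaction energy goes from -4.7 kcal/mol to -1.2 kcal/mol: a shift of +3.5 kcal/mol. For this class (149 counted steps), the shift has its median at +3.3 kcal/mol; +2.9 kcal/mol to +3.8 kcal/mol holds eight of ten; this step is among those counted and lies inside that span. With a further step of this class in hand, add 3.3 kcal/mol to its reaction energy at M06-2X/def2-TZVP to estimate the one at ωB97M-V/def2-TZVP; the margin is 0.5 kcal/mol, as far as that span reaches from the median; it is the shift's spread that the margin measures: how near either level comes to the true value is another matter. For this step the rule yields -4.7 kcal/mol plus 3.3 kcal/mol, that is -1.4 kcal/mol; at ωB97M-V/def2-TZVP the calculation gives -1.2 kcal/mol, 0.2 kcal/mol away, inside the margin.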